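What has to happen to the atoms in `[CH2:9]=[S+:7][O-:5].CC(C)(C)C(=O)[CH:8]=[CH2:2]>>CC(C)(C)C(=O)[C@H:8]1[CH2:9][S:7][O:5][CH2:2]1`, and what does the barrier of this step come to?

Two bonds have to be made, C9-C8 and O5-C2. Meanwhile C9-S7 drops to a single bond and C8-C2 drops to a single bond. As drawn, from left to right, this step is a 1,3-dipolar cycloaddition of a sulfine (a thiocarbonyl oxide) to an alkene.

The sulfine `[CH2:9]=[S+:7][O-:5]` is a chain of three heavy atoms: the methylene carbon C9 is doubly bonded to S7, and O5 is singly bonded to S7. As drawn, S7 carries the positive formal charge and O5 the negative one. The alkene `CC(C)(C)C(=O)[CH:8]=[CH2:2]` is also a ketone: its double bond joins C8 to the methylene end C2, and C8 bears one hydrogen and the carbonyl group, whose carbon carries a tert-butyl group. The new bonds tie the carbon end of the sulfine to the alkene carbon that bears the carbonyl group, and the oxygen end of the sulfine to the methylene end of the alkene. The product `CC(C)(C)C(=O)[C@H:8]1[CH2:9][S:7][O:5][CH2:2]1` has a new five-membered ring of three carbons, one sulfur and one oxygen, and it carries no formal charges. In it, C8 bears the carbonyl group, one hydrogen and two ring bonds, and it is a stereocentre.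

In this class two molecules meet at the saddle point; its barriers here are measured from the separated molecules, at B3LYP-D3(BJ)/def2-SVP, on that level's own geometries and harmonic frequencies, each gas ideal at 1 atm, 298.15 K. The Gibbs free energy of activation is the electronic barrier plus the changes in zero-point energy and thermal enthalpy, plus the entropy term, which is minus the temperature times the change in entropy. The electronic barrier of this step, 4.6 kcal/mol, becomes 19.4 kcal/mol in free energy: the correction amounts to +14.8 kcal/mol. The entropy term alone comes to +13.8 kcal/mol: at the saddle point two molecules move as one unit, and free motion has turned into vibration. Among 491 steps of this class the correction runs from +14.0 kcal/mol to +15.8 kcal/mol in four cases of five, with +14.9 kcal/mol as its median; the step told here lies inside that range. With 14.9 kcal/mol added, the electronic barrier met the barrier in free energy within 0.9 kcal/mol in at least four of five counted steps; the same serves for a further step of the class. Checked on this step itself: 19.5 kcal/mol from the rule, 19.4 kcal/mol from the calculation, a distance of 0.1 kcal/mol, inside the margin.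

How often such an estimate holds was counted on some computed cases of the class; for further cases it may hold less often.

The def2-SVP basis is too small for the bonds of oxidised sulfur. This step's electronic barrier is better taken from ωB97M-V/def2-TZVP, which on the same geometries gives 15.7 kcal/mol.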